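`C[Si](C)(C)C[C:8]1=[CH:1][C@H:5](C)[O:2]1>>C[Si](C)(C)C[C:8](/[CH:1]=[CH:5]/C)=[O:2]`

`C[C@@H:5]1[CH:1]=[C:8](C2CCCC2)[O:2]1>>C/[CH:5]=[CH:1]/[C:8](C1CCCC1)=[O:2]`

As drawn, from left to right, either reaction is a four-electron ring opening of a 2H-oxete.

The single change between the two structures is the group on C8: the (trimethylsilyl)methyl member carries a methylene that links C8 to a silicon with three methyl groups, and the cyclopentyl member carries a saturated five-membered carbon ring joined to C8 through one of its ring carbons. Each reactant is a four-membered ring of O2, C5, C1 and C8, with a double bond between C8 and C1. C5 is a stereocentre bearing a methyl group and a hydrogen, and C1 bears a hydrogen. In both reactions one ring bond breaks, O2-C5, and no new bond forms between atoms that were apart. O2-C8 rises to a double bond, C8-C1 drops to a single bond, and C1-C5 rises to a double bond. The changed group stands on C8, an atom that keeps its neighbours while two of its ring bonds change order. C8 is bonded to O2, one end of the breaking bond. Each product is an open-chain ketone with C8 as the carbonyl carbon, O2 as its oxygen, and a trans double bond between C1 and C5, with the methyl group still on C5.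

At 1.0 kcal/mol or less a gap counts as too close to call; the barriers are given in electronic energy, in the gas phase; each structure is the one optimised at B3LYP-D3(BJ)/def2-SVP, whatever the level of its energy; a barrier means, for both members, the height above the reactant at its lowest located minimum. For the (trimethylsilyl)methyl member the barrier at B3LYP-D3(BJ)/def2-SVP is 22.3 kcal/mol, for the cyclopentyl member it is 24.0 kcal/mol: the (trimethylsilyl)methyl member has the lower barrier, by 1.7 kcal/mol. The barriers at B3LYP-D3(BJ)/def2-TZVP are 20.6 kcal/mol for the (trimethylsilyl)methyl member and 21.9 kcal/mol for the cyclopentyl member; between the two lies a gap of 1.3 kcal/mol, the (trimethylsilyl)methyl member being the lower. With the change of level the (trimethylsilyl)methyl member's barrier moves by -1.7 kcal/mol and the cyclopentyl member's by -2.1 kcal/mol; the cyclopentyl member's barrier less the (trimethylsilyl)methyl member's makes a gap of +1.7 kcal/mol before the change and of +1.3 kcal/mol after, a move of 0.4 kcal/mol. Across 368 counted pairs of 264 reactions in this class, barriers move by 1.8 kcal/mol in the median, gaps by 0.3 kcal/mol, each taken without its sign; in eight of ten pairs the gap moves by 0.6 kcal/mol at most; where the gap is called at B3LYP-D3(BJ)/def2-SVP, in 296 pairs, the order holds at B3LYP-D3(BJ)/def2-TZVP in 291, turns in none and is too close to call in 5; this pair is one of those counted. Turning to a further pair of the class, the gap at B3LYP-D3(BJ)/def2-TZVP is usually found within 0.6 kcal/mol of the gap at B3LYP-D3(BJ)/def2-SVP; a barrier by itself moves by 1.8 kcal/mol in the median, at least twice as far as a gap (0.3 kcal/mol); these numbers leave aside how near either level comes to the truth. The gap of this pair moves by 0.4 kcal/mol, which lies within the 0.6 kcal/mol that covers eight cases of ten; the (trimethylsilyl)methyl member has the lower barrier at B3LYP-D3(BJ)/def2-SVP and at B3LYP-D3(BJ)/def2-TZVP alike: the order holds.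

How often such an estimate holds was counted on some computed cases of the class; for further cases it may hold less often.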